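How far does the barrier of this step differ from one level of theory to another?

Let us begin with the drawing, `COC(=O)[C@@]1(F)C[C@H:3]2[CH:1]=[CH:6][C@@H:5]1[C:7](=O)[O:4]2>>O=[C:7]=[O:4].COC(=O)[C@@]1(F)C[CH:3]=[CH:1][CH:6]=[CH:5]1`, and with what sits on the reacting atoms. C5 carries the carbonyl carbon C7 and one hydrogen, and it is bonded to the alkene carbon C6 and to a ring carbon that bears a fluorine atom and a methyl ester group. C3 carries the oxygen O4 and one hydrogen, and it is bonded to the alkene carbon C1 and to a methylene group. That methylene group links C3 to the carbon with the fluorine atom. C1, C3, C5, C6, the methylene carbon and the fluorinated carbon therefore make up a six-membered ring, and C7 and O4 form a two-atom bridge across it, from C5 to C3.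

As drawn, from left to right, this step is a retro-Diels-Alder loss of carbon dioxide from the bicyclic adduct of a 2-pyrone and an alkene.

Reading across the arrow, C5-C7 breaks and C3-O4 breaks. C5-C6 rises to a double bond, C1-C3 rises to a double bond, and C6-C1 drops to a single bond. O4-C7 rises to a double bond in the carbon dioxide that leaves. The fluorine atom and the ester group stay on their carbon, now a member of a ring with two double bonds.

The saddle point and the minima on both sides were optimised at B3LYP-D3(BJ)/def2-SVP, and every other level here is a single point on those geometries. How high is the saddle point at each level? And on which side of the reactant does each level put the products?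

Barriers are counted from the reactant at its lowest located minimum; unless something else is named they are given in electronic energy, in the gas phase, at B3LYP-D3(BJ)/def2-SVP.

For this step the calculation gives a barrier of 30.6 kcal/mol above the reactant at its lowest located minimum, in electronic energy at B3LYP-D3(BJ)/def2-SVP in the gas phase. The single points come in pairs, one name with each basis set, and one stands alone. The first pair opens with a barrier of 35.7 kcal/mol above the reactant at its lowest located minimum, in electronic energy at PBE0-D3(BJ)/def2-SVP//B3LYP-D3(BJ)/def2-SVP in the gas phase. Its partner with the other basis set gives a barrier of 34.0 kcal/mol above the reactant at its lowest located minimum, in electronic energy at PBE0-D3(BJ)/def2-TZVP//B3LYP-D3(BJ)/def2-SVP in the gas phase. The second pair opens with a barrier of 37.8 kcal/mol above the reactant at its lowest located minimum, in electronic energy at ωB97X-D/def2-SVP//B3LYP-D3(BJ)/def2-SVP in the gas phase. Its partner has a barrier of 35.6 kcal/mol above the reactant at its lowest located minimum, in electronic energy at ωB97X-D/def2-TZVP//B3LYP-D3(BJ)/def2-SVP in the gas phase. The remaining single point comes to a barrier of 37.6 kcal/mol above the reactant at its lowest located minimum, in electronic energy at M06-2X/6-311+G(d,p)//B3LYP-D3(BJ)/def2-SVP in the gas phase.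

Now the two ends of the step, taken in the same order. The geometry's own level has a -3.9 kcal/mol reaction energy between the separate, relaxed molecules of the two sides, in electronic energy at B3LYP-D3(BJ)/def2-SVP in the gas phase. The first pair opens with a 3.4 kcal/mol reaction energy between the separate, relaxed molecules of the two sides, in electronic energy at PBE0-D3(BJ)/def2-SVP//B3LYP-D3(BJ)/def2-SVP in the gas phase. Its partner has a -2.3 kcal/mol reaction energy between the separate, relaxed molecules of the two sides, in electronic energy at PBE0-D3(BJ)/def2-TZVP//B3LYP-D3(BJ)/def2-SVP in the gas phase. The second pair opens with a -0.5 kcal/mol reaction energy between the separate, relaxed molecules of the two sides, in electronic energy at ωB97X-D/def2-SVP//B3LYP-D3(BJ)/def2-SVP in the gas phase. Its partner has a -7.5 kcal/mol reaction energy between the separate, relaxed molecules of the two sides, in electronic energy at ωB97X-D/def2-TZVP//B3LYP-D3(BJ)/def2-SVP in the gas phase. The remaining single point gives a -3.5 kcal/mol reaction energy between the separate, relaxed molecules of the two sides, in electronic energy at M06-2X/6-311+G(d,p)//B3LYP-D3(BJ)/def2-SVP in the gas phase.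

Now set each single point beside the geometry's own level, again in the same order. For the first pair, from B3LYP-D3(BJ)/def2-SVP to PBE0-D3(BJ)/def2-SVP//B3LYP-D3(BJ)/def2-SVP the barrier, counted from the reactant at its lowest located minimum, rises by 5.1 kcal/mol; both barriers are in electronic energy in the gas phase. With the partner, from B3LYP-D3(BJ)/def2-SVP to PBE0-D3(BJ)/def2-TZVP//B3LYP-D3(BJ)/def2-SVP the barrier, counted from the reactant at its lowest located minimum, rises by 3.4 kcal/mol; both barriers are in electronic energy in the gas phase. For the second pair, from B3LYP-D3(BJ)/def2-SVP to ωB97X-D/def2-SVP//B3LYP-D3(BJ)/def2-SVP the barrier, counted from the reactant at its lowest located minimum, rises by 7.2 kcal/mol; both barriers are in electronic energy in the gas phase. With its partner, from B3LYP-D3(BJ)/def2-SVP to ωB97X-D/def2-TZVP//B3LYP-D3(BJ)/def2-SVP the barrier, counted from the reactant at its lowest located minimum, rises by 5.0 kcal/mol; both barriers are in electronic energy in the gas phase. For the remaining single point, from B3LYP-D3(BJ)/def2-SVP to M06-2X/6-311+G(d,p)//B3LYP-D3(BJ)/def2-SVP the barrier, counted from the reactant at its lowest located minimum, rises by 7.0 kcal/mol; both barriers are in electronic energy in the gas phase.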